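The forecaster's first thought was that the five-membered ring on the left of the arrow would be hard to break open. The step as drawn is `CN(C)C(=O)c1ccccc1-[c:8]1[n:2][n:6][n:5](C)[n:3]1>>CN(C)C(=O)c1ccccc1[C:8]#[N+:3][N-:5]C.[N:2]#[N:6]`. As drawn, from left to right, this step is a loss of dinitrogen from a 2,5-disubstituted tetrazole to a nitrile imine.

Read the drawing the way you would read any ring on a scheme. The ring runs C8, N2, N6, N5, N3 and back to C8. C8 carries the aryl group, and that aryl ring has the dimethylamide group on its ortho position. N5 carries the methyl group. Two ring bonds break, C8-N2 and N5-N6. N2 and N6 leave as dinitrogen, and C8, N3 and N5 stay behind as the chain of the nitrile imine, with a triple bond drawn between C8 and N3.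

The forecaster reasoned that breaking two ring bonds and giving up the stability of the ring would cost a great deal. It judged that the aryl group on C8 and the methyl group on N5 would help only slightly, and that the ortho amide would have hardly any direct influence. The forecaster reasoned that dinitrogen plus the nitrile imine would lie above the tetrazole in electronic energy, and that the transition state should therefore be late. The forecaster expected both breaking bonds to be stretched considerably at the transition state. It reasoned that C8-N2 would be the longer of the two, since that bond would part the carbon from the departing dinitrogen. It also reasoned that N5-N6 would stay shorter, since a nitrogen-nitrogen bond would keep more residual overlap as it broke.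

Now the calculation, one point at a time. Start with the shape of the path: the path has a single stage. The transition state on it carries a single imaginary frequency of 426i cm-1.

How much does the step cost? Barriers are counted from the minimum at the reactant end of the path; unless something else is named they are given in electronic energy, in the gas phase, at ωB97M-V/def2-TZVP//B3LYP-D3(BJ)/def2-SVP. The step as a whole comes with a reaction energy of 23.0 kcal/mol in electronic energy between the minima at the two ends of the path at ωB97M-V/def2-TZVP//B3LYP-D3(BJ)/def2-SVP in the gas phase. The climb itself comes out as a barrier of 49.8 kcal/mol in electronic energy above the minimum at the reactant end of the path at ωB97M-V/def2-TZVP//B3LYP-D3(BJ)/def2-SVP in the gas phase. The blind forecast of 42.0 kcal/mol for the barrier in electronic energy above the minimum at the reactant end of the path at ωB97M-V/def2-TZVP//B3LYP-D3(BJ)/def2-SVP in the gas phase lies 7.8 kcal/mol under the calculated value.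

Next, the ring bonds that break. One of them is the link between the carbon and the dinitrogen unit, and the optimised structures have C8-N2 at 1.36 Å at the reactant end of the path and C8-N2 at 1.79 Å at the transition state. The forecast of 2.12 Å for C8-N2 is 0.33 Å longer than the calculated value.

The other is the link between the methylated nitrogen and the dinitrogen unit, with N5-N6 at 1.33 Å at the reactant end of the path and N5-N6 at 2.14 Å at the transition state. The forecast of 1.95 Å for N5-N6 is 0.19 Å shorter than the calculated value. The guess that C8-N2 would be the longer breaking bond does not hold: at the transition state, N5-N6 is the longer. In the motion across the saddle point, C8-N2 makes up 81% of the stretching of the two breaking bonds in the imaginary mode, and N5-N6 makes up 19% of the stretching of the two breaking bonds in the imaginary mode.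

A second look at the saddle point comes from the bonding itself. Here, by bond order is meant the Wiberg bond order in the IAO basis, by charge the IAO charge, at B3LYP-D3(BJ)/def2-SVP. The two breaking bonds stand at a bond order of 0.54 for C8-N2 at the transition state and a bond order of 0.35 for N5-N6. The two pairs drawn with triple bonds on the right of the arrow stand at a bond order of 1.82 for C8-N3 and a bond order of 2.49 for N6-N2.

The charges on the ring nitrogens are worth a glance too. At the nitrogen that carries the methyl group, the calculation has N5 with a charge of 0.15 e at the reactant end of the path and N5 with a charge of -0.18 e at the transition state. At the nitrogen bonded to the carbon in the ring, there is N2 with a charge of -0.22 e at the reactant end of the path and N2 with a charge of -0.06 e at the transition state.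

How far have the breaking bonds come? C8-N2 has made 60% of its change in bond order, and N5-N6 has made 74% of its change in bond order. The two breaking bonds have made 67% of their change in bond order on average. The blind forecast that the transition state would be late holds: the transition state is late.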